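`C[Si](C)(C)[N:8]=[N+:5]=[N-:9].CC(=O)N[CH:1]=[CH2:3]`

Five atoms, N8, N5, N9, C3 and C1, make up the ring in which the bonds change at the saddle point of this step, in the reaction `C[Si](C)(C)[N:8]=[N+:5]=[N-:9].CC(=O)N[CH:1]=[CH2:3]>>CC(=O)N[C@H:1]1[N:8]([Si](C)(C)C)[N:5]=[N:9][CH2:3]1`. As drawn, from left to right, this step is a 1,3-dipolar cycloaddition of an azide to an alkene.

The azide, `C[Si](C)(C)[N:8]=[N+:5]=[N-:9]`, is trimethylsilyl azide. Its silicon carries three methyl groups and is bonded to N8, one end of an unbranched chain of three nitrogen atoms, N8, N5 and N9. As drawn, a double bond joins each neighbouring pair in that chain, the central N5 bears a formal positive charge, and the terminal N9 bears a formal negative charge. The alkene, `CC(=O)N[CH:1]=[CH2:3]`, is an acetamide whose nitrogen carries a vinyl group. Its double bond links C1 and C3. C1 bears one hydrogen and the amide nitrogen, and that nitrogen bears one hydrogen and the acetyl group. C3 is a methylene end with two hydrogens and no other substituent.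

Two bonds form in this step. N8-C1 forms between the silylated nitrogen and the carbon that bears the amide nitrogen. N9-C3 forms between the terminal nitrogen and the methylene end. N8-N5 drops to a single bond, and C1-C3 drops to a single bond. The drawing has a double bond between N5 and N9 on both sides of the arrow.

The product, `CC(=O)N[C@H:1]1[N:8]([Si](C)(C)C)[N:5]=[N:9][CH2:3]1`, holds a new five-membered ring and carries no formal charges. In it, N8 bears the trimethylsilyl group and two ring bonds, C1 is drawn as a stereocentre with its hydrogen and amide nitrogen, and C3 is a ring methylene bonded to N9.

Both barriers count from the separated molecules, at B3LYP-D3(BJ)/def2-SVP in the gas phase, with geometries and harmonic frequencies of that level; in this class two molecules meet at the saddle point. Vibrations keep half a quantum each even at absolute zero: the zero-point energy; its change on the way to the saddle point goes into the barrier. The barrier goes from 14.1 kcal/mol in electronic energy to 15.4 kcal/mol with zero-point energy: by +1.3 kcal/mol. 470 reactions of the class are counted: their median correction is +1.1 kcal/mol, and four of five run from +0.9 kcal/mol to +1.4 kcal/mol. Adding 1.1 kcal/mol to the electronic barrier of each of these reactions gave the one with zero-point energy to within 0.3 kcal/mol in at least four cases in five: the margin to keep. Here: 14.1 kcal/mol plus 1.1 kcal/mol makes 15.2 kcal/mol, against 15.4 kcal/mol computed: 0.2 kcal/mol apart, inside the margin.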